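`COC(=O)C[N+:4](=[CH2:5])[O-:2].C/[CH:1]=[CH:3]/C(F)(F)F`

Two small molecules take part in this case, and the groups around their reacting atoms can be read from the drawing. In the first molecule, N4 carries a formal positive charge and is bonded to O2, which carries a formal negative charge. N4 is also double-bonded to the methylene carbon C5, and its third substituent is a methylene group that leads on to a methyl ester, so the ester group stands one carbon away from N4. In the second molecule, C1 and C3 are joined by a double bond. C1 bears a methyl group and C3 a trifluoromethyl group, and each of the two carbons also carries one hydrogen.

The step is drawn as `COC(=O)C[N+:4](=[CH2:5])[O-:2].C/[CH:1]=[CH:3]/C(F)(F)F>>COC(=O)C[N:4]1[CH2:5][C@H:3](C(F)(F)F)[C@@H:1](C)[O:2]1`. As drawn, from left to right, this step is a 1,3-dipolar cycloaddition of a nitrone to an alkene. As drawn, two bonds form, C5-C3 and O2-C1. C5-N4 drops to a single bond, and C3-C1 drops to a single bond. The formal charges on N4 and O2 are gone from the product as drawn. Its ring has five members, N4, C5, C3, C1 and O2, and the ester side chain stays on N4. In the calculation, the reacting atoms form a ring of five atoms at the transition state, and its shape is exo, with the methyl group as the reference group.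

The account now follows the path from the reactant end to the product end. For the energies, the level is B3LYP-D3(BJ)/def2-SVP in the gas phase, the energies are given in electronic energy and a barrier is counted from the complex of the two partners, unless something else is named. For the bonds, the charges are IAO charges and the bond orders are of Wiberg's kind, in the IAO basis. The pairs to look at along the way are C5 with C3 and O2 with C1. Once 2% of the stretch of the path in which the bonds change lies behind, the electronic energy at B3LYP-D3(BJ)/def2-SVP in the gas phase has come to 4.3 kcal/mol above the complex of the two partners; C5-C3 measures 2.80 Å (bond order 0.05), O2-C1 measures 2.53 Å (0.07).

Where does the transition state lie? The transition state lies at 51% of the stretch of the path in which the bonds change. How high does it stand? The calculation finds an 11.5 kcal/mol barrier above the complex of the two partners, in electronic energy at B3LYP-D3(BJ)/def2-SVP in the gas phase. Beside this stands a 14.2 kcal/mol barrier above the complex of the two partners, in electronic energy at ωB97M-V/def2-TZVP//B3LYP-D3(BJ)/def2-SVP in the gas phase. How far has the change in bond order gone at that point? The two forming bonds have made 36% of their change in bond order at the transition state, on average: by that measure (under 40% early, over 60% late) it is early; where it lies on the way, in per cent of the stretch, is another measure. Along the path the bonds change in one stage.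

The two pairs of atoms to look at once more are C5 with C3 and O2 with C1. Once 50% of the stretch of the path in which the bonds change lies behind, the electronic energy at B3LYP-D3(BJ)/def2-SVP in the gas phase has come to 11.5 kcal/mol above the complex of the two partners; C5-C3 measures 2.24 Å (bond order 0.34), O2-C1 measures 2.10 Å (0.34). The path goes on beyond the point at 50% of that stretch: the energy there is still 38.1 kcal/mol above the minimum at the product end of the path. The step has a reaction energy that comes to -26.6 kcal/mol between the minima at the two ends of the path, in electronic energy at B3LYP-D3(BJ)/def2-SVP in the gas phase.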